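What sits on and next to the reacting atoms? The step is drawn as `CC(=O)OC[C:9]1=[CH:5][CH2:1][CH2:8][CH:2]=[C:3]1C.[CH:4]#[CH:13]>>CC(=O)OC[c:9]1[cH:5][cH:1][cH:8][cH:2][c:3]1C.[CH2:4]=[CH2:13]`. The left-hand ester `CC(=O)OC[C:9]1=[CH:5][CH2:1][CH2:8][CH:2]=[C:3]1C` has a six-membered carbon ring in which C1 and C8 are neighbouring methylene carbons, each bearing two hydrogens; H1 on C1 and H8 on C8 are the ones that react. The other ring neighbour of C1 is the alkene carbon C5, and that of C8 is the alkene carbon C2. C5 is double-bonded to C9, which bears an acetoxymethyl group, and C2 is double-bonded to C3, which bears a methyl group. The partner `[CH:4]#[CH:13]` is acetylene, with a triple bond between C4 and C13 and one hydrogen on each.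

As drawn, from left to right, this step is a transfer of two hydrogens from a cyclohexadiene to an alkyne, drawn as one step.

Which bonds change? H1-C1 breaks and H1-C4 forms; in the same step, C8-H8 breaks and H8-C13 forms. C4-C13 drops from a triple to a double bond. In the ring, C1-C8, C1-C5, C8-C2 and C3-C9 gain double-bond character, while C9-C5 and C2-C3 give up their drawn double bonds to become bonds of a benzene ring.

What is new on the right? The benzene ring of `CC(=O)OC[c:9]1[cH:5][cH:1][cH:8][cH:2][c:3]1C` has C1 and C8 bearing one hydrogen each, and in ethene, `[CH2:4]=[CH2:13]`, C4 and C13 bear two hydrogens each.

In the steps of this class two molecules meet at the saddle point; either barrier is a height above the separated molecules; energies, harmonic frequencies and geometries are from B3LYP-D3(BJ)/def2-SVP, each gas ideal, 1 atm, 298.15 K.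

To reach a free energy of activation the electronic barrier is corrected for zero-point energy, for thermal enthalpy and, through minus the temperature times its change, for entropy.

+7.3 kcal/mol: that is the correction of this step, whose barrier is 22.9 kcal/mol in electronic energy and 30.2 kcal/mol in free energy.

At the saddle point the two partners travel and tumble as one body; the free motion that is lost shows in the entropy term, +10.8 kcal/mol by itself.

46 steps counted for the class: a median correction of +7.6 kcal/mol, four in five between +7.1 kcal/mol and +9.1 kcal/mol; this step's correction lies inside that range.

The class's lesson for a further step: electronic barrier plus 7.6 kcal/mol for the barrier in free energy; a margin of 1.5 kcal/mol covered at least four in five counted steps.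

Here: 22.9 kcal/mol plus 7.6 kcal/mol makes 30.5 kcal/mol, against 30.2 kcal/mol computed: 0.3 kcal/mol apart, inside the margin. This step's electronic barrier is better taken from ωB97M-V/def2-TZVP, which on the same geometries gives 34.0 kcal/mol.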